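The bonds of this step change in a ring of six reacting atoms at the saddle point, and the drawn reaction names them: `Br[c:3]1[cH:5][cH:6]o[cH:4]1.CC[CH:2]=[S:8]>>CC[C@@H:2]1[C@H:6]2O[C@H:4]([C:3](Br)=[CH:5]2)[S:8]1`. Four of the six come from the furan ring of `Br[c:3]1[cH:5][cH:6]o[cH:4]1`, namely C4, C3, C5 and C6; the other two are C2 and S8, the carbon and sulfur of the thiocarbonyl group in `CC[CH:2]=[S:8]`. Reading the two sides, C6-C2 and C4-S8 are the new bonds. C2-S8 drops to a single bond, as do C6-C5 and C3-C4, and C5-C3 rises to a double bond. The bromine stays on C3, and the furan oxygen ends up as a bridge between C6 and C4. The step drawn here, read from left to right, is a hetero-Diels-Alder reaction of a diene with a thiocarbonyl compound. The transition state is endo.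

The saddle point and the minima on both sides were optimised at B3LYP-D3(BJ)/def2-SVP in gas phase; every other level here is a single point on those geometries. How high is the barrier at each level, what is the reaction energy, and how far do the numbers differ from level to level? Here the level is B3LYP-D3(BJ)/def2-SVP in the gas phase, energies are told in electronic energy and a barrier is measured from the separated molecules, save where something else is named.

Starting with the geometry's own level, the calculation finds a 5.6 kcal/mol barrier at B3LYP-D3(BJ)/def2-SVP in the gas phase, in electronic energy, above the separated molecules. For the step as a whole it finds a reaction energy of -14.5 kcal/mol at B3LYP-D3(BJ)/def2-SVP in the gas phase, in electronic energy, between the separate, relaxed molecules of the two sides.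

What remains if the dispersion term is left out and the basis set stays? That single point yields a 14.5 kcal/mol barrier at B3LYP/def2-SVP//B3LYP-D3(BJ)/def2-SVP in the gas phase, in electronic energy, above the separated molecules. The reaction itself comes out with a reaction energy of -5.2 kcal/mol at B3LYP/def2-SVP//B3LYP-D3(BJ)/def2-SVP in the gas phase, in electronic energy, between the separate, relaxed molecules of the two sides. At B3LYP-D3(BJ)/def2-SVP, in electronic energy, the D3(BJ) dispersion term lowers the barrier, counted from the separated molecules, by 8.9 kcal/mol.

Next the basis set changes, with the dispersion term still left out. What does that single point give? The calculation returns a 14.4 kcal/mol barrier at B3LYP/6-31G(d)//B3LYP-D3(BJ)/def2-SVP in the gas phase, in electronic energy, above the separated molecules. For the reaction, the same single points supply a reaction energy of -6.2 kcal/mol at B3LYP/6-31G(d)//B3LYP-D3(BJ)/def2-SVP in the gas phase, in electronic energy, between the separate, relaxed molecules of the two sides. In electronic energy in the gas phase, the change from B3LYP-D3(BJ)/def2-SVP to B3LYP/6-31G(d)//B3LYP-D3(BJ)/def2-SVP raises the barrier, counted from the separated molecules, by 8.8 kcal/mol.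

One level remains, with another functional and another basis set. How high is the barrier there, and what of the reaction energy? This single point delivers an 8.9 kcal/mol barrier at M06-2X/def2-TZVP//B3LYP-D3(BJ)/def2-SVP in the gas phase, in electronic energy, above the separated molecules. Its answer for the reaction is a reaction energy of -15.5 kcal/mol at M06-2X/def2-TZVP//B3LYP-D3(BJ)/def2-SVP in the gas phase, in electronic energy, between the separate, relaxed molecules of the two sides. In electronic energy in the gas phase, the change from B3LYP-D3(BJ)/def2-SVP to M06-2X/def2-TZVP//B3LYP-D3(BJ)/def2-SVP raises the barrier, counted from the separated molecules, by 3.3 kcal/mol.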